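`C[C:9]([C:5](=O)[CH:2](C)[CH3:8])=[CH2:1]`

A ketone carbonyl at C5 has two different neighbours as drawn: on one side the alkene carbon C9, which bears a methyl group and the methylene end C1, and on the other side C2, the branching carbon of an isopropyl group, with C8 as one of its two methyl carbons: `C[C:9]([C:5](=O)[CH:2](C)[CH3:8])=[CH2:1]>>C[CH:2]=[CH2:8].C[C:9](=[C:5]=O)[CH3:1]`. The steps classed with this one are steps that start from one molecule, taken from two public data sets and computed anew; they share one pattern of bonds with it: a carbon-hydrogen bond forms, a carbon-carbon bond breaks, a carbon-hydrogen bond breaks, two carbon-carbon single bonds become double bonds and a carbon-carbon double bond becomes a single bond. Membership goes by the changing bonds and by which of them share an atom, not by what else the molecule bears; the largest member has 10 non-hydrogen atoms.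

The starting material `[CH2:1]=[C:9](C)[C:5](=O)[CH:2](C)[CH3:8]` is one open-chain ketone. H8 is one of the three hydrogens on the methyl carbon C8. The C8-H8 bond breaks, and the new C1-H8 bond forms at the methylene end. C2-C5 breaks, which splits the one molecule into two. C2-C8 rises to a double bond, C5-C9 rises to a double bond, and C9-C1 drops to a single bond. At the saddle point the reacting atoms form a ring of six atoms: C1, C9, C5, C2, C8 and H8. The products are propene `[CH2:8]=[CH:2]C`, where C8 is now a methylene end and C2 bears one methyl group and one hydrogen, and the ketene `C[C:9]([CH3:1])=[C:5]=O`, where C5 bears oxygen and C9 and nothing else, and C1, with the former H8 on it, is now a methyl group on C9 beside the one drawn there from the start.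

One level throughout, B3LYP-D3(BJ)/def2-SVP, geometries and harmonic frequencies included; 298.15 K, an ideal gas at 1 atm; in this class one molecule passes through the saddle point; each barrier is taken from the minimum at the reactant end of the path. To reach a free energy of activation the electronic barrier is corrected for zero-point energy, for thermal enthalpy and, through minus the temperature times its change, for entropy. This step's barrier: 60.1 kcal/mol in electronic energy, 55.8 kcal/mol in free energy; the correction is -4.3 kcal/mol. Four in five of 41 counted steps of the class show a correction from -5.4 kcal/mol to -2.7 kcal/mol, median -3.9 kcal/mol; this step's correction lies inside that range. For a further step of the class: its electronic barrier less 3.9 kcal/mol, margin 1.5 kcal/mol: enough in at least four of five counted steps. 60.1 kcal/mol less 3.9 kcal/mol leaves 56.2 kcal/mol; computed: 55.8 kcal/mol; the gap, 0.4 kcal/mol, lies inside the margin.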